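`Fc1ccccc1/[CH:6]=[S+:7]/[O-:5].FC(F)(F)[C:4]#[CH:9]`

Five atoms make up the ring in which the bonds change: C6, S7 and O5 from one molecule, C4 and C9 from the other. The whole change is drawn as `Fc1ccccc1/[CH:6]=[S+:7]/[O-:5].FC(F)(F)[C:4]#[CH:9]>>Fc1ccccc1[C@@H:6]1[S:7][O:5][C:4](C(F)(F)F)=[CH:9]1`.

The three-atom partner is the sulfine `Fc1ccccc1/[CH:6]=[S+:7]/[O-:5]`. Its chain runs from carbon C6 through sulfur S7 to oxygen O5. C6 and S7 are joined by a double bond, S7 carries a formal plus charge, and O5 carries a formal minus charge. C6 holds one hydrogen and an ortho-fluorophenyl group, drawn trans to O5 across the double bond. The fluorine sits on the aromatic carbon next to the one that carries C6.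

The two-atom partner is trifluoropropyne `FC(F)(F)[C:4]#[CH:9]`, a terminal alkyne. C9 is the end carbon and holds the hydrogen; C4 is the inner carbon and holds the trifluoromethyl group.

Two bonds form: C6-C9 joins the sulfine carbon to the hydrogen-bearing end of the alkyne, and O5-C4 joins the oxygen to the carbon with the trifluoromethyl group. C6-S7 drops to a single bond, and C9-C4 drops from a triple to a double bond. No bond breaks, and every atom of both partners ends up in the product.

The product `Fc1ccccc1[C@@H:6]1[S:7][O:5][C:4](C(F)(F)F)=[CH:9]1` is a five-membered ring of one sulfur, one oxygen and three carbons. Going round it, the order is S7, O5, C4, C9, C6 and back to S7. The formal charges are gone. The trifluoromethyl group stays on C4, which now also holds O5 and is double-bonded to C9. C9 keeps its hydrogen. The ortho-fluorophenyl group and the hydrogen stay on C6, now a saturated ring carbon between S7 and C9 and a stereocentre, drawn with one configuration.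

For this reaction's class there is a card, counted over 44 reactions that we computed ourselves; as drawn, each is a 1,3-dipolar cycloaddition of a sulfine (a thiocarbonyl oxide) to an alkyne, and each has a path that joins its two ends; all of them are computed here along the path that bonds the substituted carbon of the alkyne to the oxygen end of the dipole, and vary in the group trans to the oxygen on the thiocarbonyl S-oxide's hydrogen-bearing carbon and in the group on the triple bond; of this reaction the same holds, and the card was counted without it. The level is ωB97M-V/def2-TZVP//B3LYP-D3(BJ)/def2-SVP in the gas phase, the energies are electronic, and a barrier counts from the separated molecules. The card's median barrier, 17.9 kcal/mol, serves as the estimate for this reaction; eight of ten of the card's barriers lie between 15.9 kcal/mol and 20.4 kcal/mol. How far such an estimate carries, the members show: left out in turn and given the median of the others, they are missed by 1.3 kcal/mol on the mean; for 75% of them the estimate lies within two kcal/mol. This reaction's barrier from the calculation itself is 17.8 kcal/mol. That lies inside the span of the card's middle eight tenths. The estimate came out 0.1 kcal/mol too high, a miss smaller than the card's mean error of 1.3 kcal/mol. At the saddle point, for C6-C9 the card's middle eight tenths run from 2.06 Å to 2.24 Å; the median of all, 2.10 Å, is the estimate; the calculated length, 2.25 Å, lies 0.15 Å from it; for O5-C4 the card's middle eight tenths run from 2.13 Å to 2.42 Å; the median of all, 2.36 Å, is the estimate; the calculated length, 2.09 Å, lies 0.27 Å from it. Which of the two forming bonds is the longer, the estimate has wrong: it says O5-C4, the calculation C6-C9. The saddle point is early, judged by how far the bond changes have come.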